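Question: how does the ring of `C[C:3]1(C)[CH2:8][O:9]C=N1` open to `[CH-]=[O+]/C=N\C(C)C`, how high is the barrier, and where on the path does the transition state lie?

Start with the structures as drawn. The reactant is a ring of five atoms. C3 is a ring carbon that carries two methyl groups and is bonded to the ring nitrogen. Its other ring neighbour is C8, a methylene carbon that bears H8 and is bonded to the ring oxygen O9. With labels the step is written `C[C:3]1(C)N=C[O:9][CH2:8]1>>C[CH:3](C)/N=C\[O+:9]=[CH-:8]`. Three bonds change in the drawing. C3-C8 breaks, and that opens the ring. C8-H8 breaks. C3-H8 forms, so C3 ends as the central carbon of an isopropyl group on nitrogen. C8 stays on O9 with one hydrogen, drawn with a negative formal charge next to a positive one on O9. The reacting atoms C3, C8 and H8 form a ring of three atoms at the transition state.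

What would one expect from these structures alone? The forecaster reasoned that the two methyl groups on C3 would support the character developing there as the ring bond stretches. It reasoned that a lone pair on O9 would be the main support for the divalent carbon. The forecaster judged that trading a carbon-carbon bond and a carbon-hydrogen bond for one carbon-hydrogen bond should be strongly uphill. It expected the reverse step, insertion of C8 into the new bond at C3, to cost only a small barrier of its own, and it guessed the forward barrier from these two contributions. The forecaster concluded that a step so uphill should have a late transition state. On the sequence, it expected the ring bond to loosen first and H8 to swing across only once C3 and C8 had separated. The path would thus run in two stages, cleavage and then hydrogen transfer.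

Now the calculation. For the conventions, energies are given in electronic energy at B3LYP-D3(BJ)/def2-SVP in the gas phase, unless something else is named, and a barrier is counted from the minimum at the reactant end of the path; by bond order is meant the Wiberg bond order in the IAO basis, by charge the IAO charge.

Where does the transition state lie? According to the calculation, the transition state lies at 64% of the stretch of the path in which the bonds change. Look there at where H8 stands between its two carbons and at the distance between C3 and C8. In the calculation, 64% into the stretch of the path in which the bonds change, the electronic energy at B3LYP-D3(BJ)/def2-SVP in the gas phase stands at 85.2 kcal/mol above the minimum at the reactant end of the path; C3-H8 is 1.20 Å long (bond order 0.65), C8-H8 is 1.53 Å long (0.28), C3-C8 is 2.49 Å long (0.20). On the position of the saddle, the blind forecast that the transition state would be late holds: judged by how far the bond changes have come, the transition state is late.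

The climb comes out as a barrier of 85.2 kcal/mol in electronic energy above the minimum at the reactant end of the path at B3LYP-D3(BJ)/def2-SVP in the gas phase. A single-point energy on the same geometries gives a barrier of 88.5 kcal/mol in electronic energy above the minimum at the reactant end of the path at ωB97M-V/def2-TZVP//B3LYP-D3(BJ)/def2-SVP in the gas phase. On the height, the blind forecast of 65.0 kcal/mol for the barrier in electronic energy above the minimum at the reactant end of the path at B3LYP-D3(BJ)/def2-SVP in the gas phase came out 20.2 kcal/mol too low.

Next, look at the product end of the stretch, again at the three changing bonds and at the energy. According to the calculation, 99% into the stretch of the path in which the bonds change, the electronic energy at B3LYP-D3(BJ)/def2-SVP in the gas phase stands at 83.1 kcal/mol above the minimum at the reactant end of the path; C3-H8 is 1.12 Å long (bond order 0.86), C8-H8 is 1.97 Å long (0.07), C3-C8 is 2.79 Å long (0.05).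

Two questions remain, on the sequence of the bond changes and on the shape of the path. On the sequence, the blind forecast that C3-C8 would change before C3-H8 along the path has the numbers leaning in its favour: the bond orders at the transition state put C3-C8 ahead, though the lead is not large enough on every measure for a firm call. On the shape, the forecast that the path would run in two stages does not hold: the path has a single stage.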